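In `O=[C:5]1[N:9](CCC(F)(F)F)[C:8](=O)[N:3]1CCC(F)(F)F` a four-membered ring alternates two nitrogens, N3 and N9, with two carbonyl carbons, C5 and C8. Each ring nitrogen carries the same side chain: two methylene groups in a row, ending in a trifluoromethyl group. C5 and C8 hold only their ring bonds and their oxygens. The two halves of the ring are alike as drawn.

What does the step do to this ring? As drawn, the step is `O=[C:5]1[N:9](CCC(F)(F)F)[C:8](=O)[N:3]1CCC(F)(F)F>>O=[C:5]=[N:9]CCC(F)(F)F.O=[C:8]=[N:3]CCC(F)(F)F`. N9-C8 and C5-N3 break, and the ring is lost. N9-C5 rises to a double bond, and so does N3-C8. Two identical molecules result, each with one carbon doubly bonded to an oxygen and to a nitrogen, and each nitrogen keeps its side chain. As drawn, from left to right, this step is an uncatalysed cycloreversion of an isocyanate dimer (a 1,3-diazetidine-2,4-dione), computed in the gas phase.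

The saddle point of this step and the minima on both sides were optimised at B3LYP-D3(BJ)/def2-SVP, in the gas phase. Every other level here is a single point on those structures. Three questions stay open. How high is the barrier at the level of the structures? What does each other level give? How far does each of those values lie from the first one?

Start with the first question. For all that comes, here the level is B3LYP-D3(BJ)/def2-SVP in the gas phase, energies are told in electronic energy and a barrier is measured from the reactant at its lowest located minimum, save where something else is named. On the way from the ring to the two molecules, the system passes over a barrier of 36.6 kcal/mol at B3LYP-D3(BJ)/def2-SVP in the gas phase, in electronic energy, above the reactant at its lowest located minimum.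

Now the single points, taken one name of a level after another. The calculation gives a barrier of 35.0 kcal/mol at B3LYP-D3(BJ)/6-31G(d)//B3LYP-D3(BJ)/def2-SVP in the gas phase, in electronic energy, above the reactant at its lowest located minimum. The next pair of levels opens with a barrier of 38.9 kcal/mol at M06-2X/6-31G(d)//B3LYP-D3(BJ)/def2-SVP in the gas phase, in electronic energy, above the reactant at its lowest located minimum. Its partner yields a barrier of 36.0 kcal/mol at M06-2X/6-311+G(d,p)//B3LYP-D3(BJ)/def2-SVP in the gas phase, in electronic energy, above the reactant at its lowest located minimum. The final pair begins with a barrier of 44.2 kcal/mol at ωB97X-D/def2-SVP//B3LYP-D3(BJ)/def2-SVP in the gas phase, in electronic energy, above the reactant at its lowest located minimum. Its partner comes out at a barrier of 38.9 kcal/mol at ωB97X-D/6-311+G(d,p)//B3LYP-D3(BJ)/def2-SVP in the gas phase, in electronic energy, above the reactant at its lowest located minimum.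

What separates the two ends of the step? The level of the structures assigns an 18.0 kcal/mol reaction energy at B3LYP-D3(BJ)/def2-SVP in the gas phase, in electronic energy, between the separate, relaxed molecules of the two sides. Its single-point neighbour assigns a 17.5 kcal/mol reaction energy at B3LYP-D3(BJ)/6-31G(d)//B3LYP-D3(BJ)/def2-SVP in the gas phase, in electronic energy, between the separate, relaxed molecules of the two sides. The next pair has a 20.7 kcal/mol reaction energy at M06-2X/6-31G(d)//B3LYP-D3(BJ)/def2-SVP in the gas phase, in electronic energy, between the separate, relaxed molecules of the two sides and a 15.6 kcal/mol reaction energy at M06-2X/6-311+G(d,p)//B3LYP-D3(BJ)/def2-SVP in the gas phase, in electronic energy, between the separate, relaxed molecules of the two sides. The final pair has a 24.3 kcal/mol reaction energy at ωB97X-D/def2-SVP//B3LYP-D3(BJ)/def2-SVP in the gas phase, in electronic energy, between the separate, relaxed molecules of the two sides and a 17.4 kcal/mol reaction energy at ωB97X-D/6-311+G(d,p)//B3LYP-D3(BJ)/def2-SVP in the gas phase, in electronic energy, between the separate, relaxed molecules of the two sides.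

That leaves the third question, in the order already used for the barriers. Starting from the level of the structures, set against B3LYP-D3(BJ)/def2-SVP, B3LYP-D3(BJ)/6-31G(d)//B3LYP-D3(BJ)/def2-SVP lowers the barrier, counted from the reactant at its lowest located minimum, by 1.6 kcal/mol; both barriers are in electronic energy in the gas phase. For the next pair, set against B3LYP-D3(BJ)/def2-SVP, M06-2X/6-31G(d)//B3LYP-D3(BJ)/def2-SVP raises the barrier, counted from the reactant at its lowest located minimum, by 2.3 kcal/mol; both barriers are in electronic energy in the gas phase. Its partner comes next: set against B3LYP-D3(BJ)/def2-SVP, M06-2X/6-311+G(d,p)//B3LYP-D3(BJ)/def2-SVP moves the barrier, counted from the reactant at its lowest located minimum, by 0.6 kcal/mol: the two values count as about the same; both barriers are in electronic energy in the gas phase. In the final pair, set against B3LYP-D3(BJ)/def2-SVP, ωB97X-D/def2-SVP//B3LYP-D3(BJ)/def2-SVP raises the barrier, counted from the reactant at its lowest located minimum, by 7.6 kcal/mol; both barriers are in electronic energy in the gas phase. Then, for the last single point, set against B3LYP-D3(BJ)/def2-SVP, ωB97X-D/6-311+G(d,p)//B3LYP-D3(BJ)/def2-SVP raises the barrier, counted from the reactant at its lowest located minimum, by 2.3 kcal/mol; both barriers are in electronic energy in the gas phase.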